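A primary amide and an isocyanate group flank one methylene carbon in the reactant: `N[C:7](=O)[CH2:1][N:8]=[C:5]=O>>N[C:7](=O)[N:8]1[C:5](=O)[CH2:1]1`. The steps classed with this one are steps that start from one molecule, taken from a public data set and computed anew; they share one pattern of bonds with it: a carbon-carbon bond forms, a carbon-nitrogen bond forms, a carbon-carbon bond breaks and a carbon-nitrogen double bond becomes a single bond. Membership goes by the changing bonds and by which of them share an atom, not by what else the molecule bears; the largest member has 10 non-hydrogen atoms. In the reactant, C1 is the methylene carbon, with two hydrogens and one of these groups on each side. On one side stands C7, the amide carbon, which carries a carbonyl oxygen and an amino group. On the other stands N8, the isocyanate nitrogen, which bears no hydrogen and is doubly bonded to C5, the isocyanate carbon, whose second double bond goes to oxygen. The four atoms C7, C1, N8 and C5 lie in one open chain. C1-C7 breaks, and the amide carbon is lost from the methylene carbon. C7-N8 forms, and this new bond places the amide carbon on the nitrogen. C1-C5 forms, joining the two ends of the former chain's methylene and isocyanate carbons, and N8-C5 drops to a single bond. At the saddle point the reacting atoms form a ring of four atoms. What is new in the product is a lactam ring of three atoms, whose nitrogen N8 now bears the amide carbon C7 with its amino group. Barriers from the minimum at the reactant end of the path, in electronic energy, in the gas phase, on geometries optimised at B3LYP-D3(BJ)/def2-SVP. From B3LYP/def2-SVP to B3LYP-D3(BJ)/def2-SVP this step's barrier goes from 95.9 kcal/mol to 95.5 kcal/mol: by -0.4 kcal/mol. For that change the class's median is -0.6 kcal/mol over 101 steps computed alike; eight of ten lie between -1.7 kcal/mol and 0.0 kcal/mol; this step lies inside that span. A median move of -0.6 kcal/mol is less than the scatter around it: the allowance counts for more than the median; take the barrier at B3LYP/def2-SVP of a next step computed alike and add the median of its class; the barrier at B3LYP-D3(BJ)/def2-SVP should lie within 1.1 kcal/mol of that: eight of ten or more of the counted steps lay inside. With nothing added this step's barriers at B3LYP/def2-SVP and at B3LYP-D3(BJ)/def2-SVP lie 0.4 kcal/mol apart; adding the median gives 95.3 kcal/mol and leaves 0.2 kcal/mol: within the allowance. This step belongs to the 101 steps counted.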